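Bonds to make and break, read from the drawing `C[C@:7]1(c2ccc(C#N)cc2)[CH2:4][CH:2]=[N:1]1>>C/[C:7](c1ccc(C#N)cc1)=[N:1]/[CH:2]=[CH2:4]`: none has to be made between atoms that were apart, and C4-C7 breaks. The starting material is a four-membered ring holding one nitrogen and three carbons. N1 is double-bonded to C2, C2 carries one hydrogen and joins C4, a methylene carbon, and C4 joins C7, which closes back onto N1. C7 is the ring carbon with no hydrogen: it bears a methyl group and a phenyl ring with a cyano group para to the point of attachment, and it is a stereocentre as drawn. In the same step C2-N1 drops to a single bond, and C4-C2 and N1-C7 each rise to a double bond. The product is an open chain with these two double bonds joined by the C2-N1 single bond, and C4 is now a methylene end. The stereocentre at C7 is gone, and the new double bond at C7 is drawn with the cyano-bearing ring on the same side as C2.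

The numbers of 46 reactions of our own computing, each, as drawn, a four-electron ring opening of a 1-azetine, stand together on a card (a summary in numbers, counted over reactions of one class) of this reaction's class; without exception they start from a 1-azetine with a methoxy or phenyl group at position 2 and a group at position 4, or a 4-methyl-1-azetine with a second group at position 4; the card takes, of each reaction, the path that forms the new carbon-nitrogen double bond in the (Z) form. The setting: electronic energy, ωB97M-V/def2-TZVP//B3LYP-D3(BJ)/def2-SVP, the gas phase; a barrier is measured from the minimum at the reactant end of the path. From 35.7 kcal/mol to 41.6 kcal/mol run the middle eight tenths of the card's barriers; the median of all is 37.6 kcal/mol. Estimating each member by the median of all the others gives a mean absolute error of 1.8 kcal/mol, and 65% of the members come out within two kcal/mol. The estimate for this reaction is 37.7 kcal/mol: the median of the members beside it. This reaction's barrier from the calculation itself is 37.5 kcal/mol. This reaction's barrier falls inside the span of eight of ten of the card's barriers. The estimate missed by 0.2 kcal/mol, too high; that is smaller than the card's mean error of 1.8 kcal/mol. At the saddle point, for C4-C7 the card's middle eight tenths run from 2.15 Å to 2.19 Å, the card's estimate is 2.17 Å, the calculated length 2.17 Å.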